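How far along are the two new ring bonds at the transition state, and what does getting there cost? The step as drawn: `C/[N+:2]([CH2-:9])=[CH:1]/[C:6](C)=O.COC[N:3]=[CH2:8]>>COC[N:3]1[CH2:9][N:2](C)[C@H:1]([C:6](C)=O)[CH2:8]1`. The step drawn here, read from left to right, is a 1,3-dipolar cycloaddition of an azomethine ylide to an imine. Partner A is `[CH2-:9]/[N+:2](C)=[CH:1]\[C:6](C)=O`, which bears C1, N2, C6 and C9, and partner B is `[CH2:8]=[N:3]COC`, which bears N3 and C8.

Now the drawing, atom by atom. Partner A has N2 in the middle, drawn with a positive charge and carrying a methyl group; C9 is a methylene end, drawn with a negative charge, and C1 bears the carbonyl group, with C6 as its carbon. In partner B, C8 is a methylene end doubly bonded to N3, and N3 carries the methoxymethyl group. Two bonds form, C1-C8 and C9-N3. C8-N3 drops to a single bond, and so does C1-N2. The product is a five-membered ring with two nitrogens in it. So the things to pin down: the geometry at the saddle point, the bond orders there, the direction of charge flow, and the price of bending both partners.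

The structure in hand is the exo transition state, with the C6 carbonyl group s-cis to the reacting C1-N2 double bond. Its optimised form has lengths of 2.33 Å for C1-C8 and 2.10 Å for C9-N3 at the transition state. For comparison, the ring ends with a C1-C8 distance of 1.54 Å at the product end of the path and a C9-N3 distance of 1.47 Å. How far has each bond come in bond order? Note that the bond orders are of Wiberg's kind, in the IAO basis and the charges are IAO charges, at B3LYP-D3(BJ)/def2-SVP. C1-C8 stands at 30% of its change in bond order at the transition state, and C9-N3 stands at 36% of its change in bond order. Across the pair, the calculation reports a synchronicity of 0.91 at the transition state. Where does that place the saddle point? This is an early transition state, and the path runs in one stage.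

And the bonds around them? There the structure carries a C8-N3 bond order of 1.58 at the transition state, a C9-N2 bond order of 1.39 and a C1-C6 bond order of 1.18. Does the motion across the saddle use both new bonds? The mode has a single imaginary frequency of 325i cm-1, and of the stretching of the two forming bonds in the imaginary mode, C9-N3 makes up 54%.

Which way does charge go? Partner A has given up 0.10 e of charge at the transition state, and partner B has taken up 0.10 e of charge at the transition state.

What does bending each partner into shape cost? Energies from here on: unless the sentence names something else, read every energy as electronic energy at ωB97M-V/def2-TZVP on geometries from B3LYP-D3(BJ)/def2-SVP in the gas phase and every barrier as measured from the separated molecules. The electronic distortion energy of partner A at B3LYP-D3(BJ)/def2-SVP in the gas phase, 12.9 kcal/mol, is larger than that of partner B, 7.4 kcal/mol. On the other side of the ledger stands an electronic interaction energy of -19.9 kcal/mol between the two distorted partners at the transition state at B3LYP-D3(BJ)/def2-SVP in the gas phase.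

How high is the climb? It comes out as a barrier of 3.8 kcal/mol above the separated molecules, in electronic energy at ωB97M-V/def2-TZVP//B3LYP-D3(BJ)/def2-SVP in the gas phase. Where does the step end? It ends with a -49.0 kcal/mol reaction energy between the separate, relaxed molecules of the two sides, in electronic energy at ωB97M-V/def2-TZVP//B3LYP-D3(BJ)/def2-SVP in the gas phase.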